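`CC(C)(C)[C:5]1=[CH:10][CH2:2][S:4](=O)(=O)[CH2:1][CH:7]=[CH:6]1>>CC(C)(C)/[C:5]([CH:10]=[CH2:2])=[CH:6]/[CH:7]=[CH2:1].O=[S:4]=O`

`N#C[C:5]1=[CH:10][CH2:2][S:4](=O)(=O)[CH2:1][CH:7]=[CH:6]1>>N#C/[C:5]([CH:10]=[CH2:2])=[CH:6]/[CH:7]=[CH2:1].O=[S:4]=O`

Read from left to right, both reactions drawn here are of one class: each is a cheletropic loss of sulfur dioxide from a 2,7-dihydrothiepine 1,1-dioxide to a hexa-1,3,5-triene whose middle double bond is cis along the chain.

The single change between the two structures is the group on C5: a tert-butyl group in the tert-butyl member, a cyano group in the cyano member. Each reactant is a seven-membered ring of six carbons and one sulfur, and the sulfur carries two oxygens. Starting from the sulfur S4, the ring runs through the methylene carbon C2, then C10, C5, C6, C7 and the methylene carbon C1, back to S4. The ring has two carbon-carbon double bonds, C5-C10 and C6-C7. In both members the bonds C2-S4 and C1-S4 break, and no new bond forms between atoms that were apart. C2-C10, C5-C6 and C1-C7 each rise to a double bond, while C5-C10 and C6-C7 each drop to a single bond. The changed group sits on neither breaking bond: its carbon C5 lies two bonds from C2 and three from C1, along the carbon chain. The products are sulfur dioxide, made of S4 and its two oxygens, and an open triene with the chain C2, C10, C5, C6, C7, C1, the group still on C5, at one end of the middle double bond.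

The kind of energy and the level stay the same throughout: electronic energy, at B3LYP-D3(BJ)/def2-SVP; the energies in both media rest on the geometries optimised in the gas phase; for either member a barrier is the height above the reactant at its lowest located minimum; gaps of 1.0 kcal/mol or less are left uncalled.

In the gas phase one finds a barrier of 22.1 kcal/mol for the tert-butyl member and of 20.1 kcal/mol for the cyano member; between the two lies a gap of 2.0 kcal/mol, the cyano member being the lower.

The tert-butyl member's barrier stands at 22.6 kcal/mol and the cyano member's at 21.0 kcal/mol in a conductor-like polarizable continuum model of toluene: the cyano member has the lower one, by 1.6 kcal/mol.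

The change from the gas phase to the conductor-like model of toluene moves the tert-butyl member's barrier by +0.5 kcal/mol and the cyano member's by +0.9 kcal/mol; the cyano member's barrier less the tert-butyl member's makes a gap of -2.0 kcal/mol before the change and of -1.6 kcal/mol after, a move of 0.4 kcal/mol.

Taking the counted pairs of the class together, 128 pairs of 92 reactions, by size, the median move is 0.7 kcal/mol for a barrier and 0.1 kcal/mol for a gap, and eight gaps of ten move by 0.3 kcal/mol or less; the order that is called in the gas phase, in 67 pairs, stands in the conductor-like model of toluene in 61, is turned round in none and is too close to call in 6; this pair is among those counted.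

Turning to a further pair of the class, the gap in the gas phase stands for the gap in the conductor-like model of toluene, give or take 0.3 kcal/mol in eight cases of ten; against a gap's 0.1 kcal/mol, a barrier's own median move is 0.7 kcal/mol: twice as much or more; these numbers are on the change of medium alone, not on how true the continuum model is.

This pair's own move of the gap, 0.4 kcal/mol, lies beyond the 0.3 kcal/mol of eight in ten; the order of the two holds, with the cyano member the lower in the gas phase as in the conductor-like model of toluene.

How often such an estimate holds was counted on some computed cases of the class; for further cases it may hold less often.

Outside that comparison, on the same geometries, the more reliable ωB97M-V/def2-TZVP gives gas-phase barriers of 39.2 kcal/mol for the tert-butyl member and 36.9 kcal/mol for the cyano member.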